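Two bonds have to be made and two broken in `C#[CH:4].C[C:8](=O)[C:2](N)=O>>C#[C:4][C:8](C)=O.N[CH:2]=O`: C2-H4 and C8-C4 form, and C4-H4 and C2-C8 break. The steps of one class all share one pattern of changing bonds between the same elements; in this step a carbon-carbon bond forms, a carbon-hydrogen bond forms, a carbon-carbon bond breaks and a carbon-hydrogen bond breaks; the members are steps that start from two molecules, taken from a public data set and computed anew. Membership goes by the changing bonds and by which of them share an atom, not by what else the molecules bear; the largest member has 10 non-hydrogen atoms. One reactant, `C#[CH:4]`, is ethyne. Its carbon C4 bears the hydrogen H4 and is triply bonded to the other carbon, which carries a hydrogen of its own. The other reactant, `C[C:8](=O)[C:2](N)=O`, is the primary amide of pyruvic acid, with two carbonyl carbons joined directly through C2-C8. C8 is a ketone carbon and bears a methyl group and a doubly bonded oxygen; C2 is the amide carbon and bears a doubly bonded oxygen and an amino group. Both reactants are neutral as drawn, and neither contains a ring. At the saddle point the reacting atoms H4, C2, C8 and C4 form a ring of four atoms. In the product `C#[C:4][C:8](C)=O`, an alkynyl ketone, C4 now bears the carbonyl carbon C8 with its methyl group and oxygen, and in formamide, `N[CH:2]=O`, C2 now bears the former H4 beside its oxygen and amino group. Geometries from B3LYP-D3(BJ)/def2-SVP; on them electronic energies in the gas phase, barriers from the separated molecules. This step's barrier reads 81.9 kcal/mol at B3LYP/def2-SVP and 77.7 kcal/mol at B3LYP-D3(BJ)/def2-SVP, a move by -4.2 kcal/mol. The 86 steps of its class computed alike show -5.7 kcal/mol in the median for that change, eight of ten between -6.9 kcal/mol and -4.4 kcal/mol: this step lies over the upper end of that span. Take the barrier at B3LYP/def2-SVP of a next step computed alike and add the median of its class; the barrier at B3LYP-D3(BJ)/def2-SVP should lie within 1.3 kcal/mol of that: in the class itself that held for eight of ten or more of the steps. On this step itself the barrier at B3LYP/def2-SVP lies 4.2 kcal/mol from the one at B3LYP-D3(BJ)/def2-SVP; the median added brings it to 76.2 kcal/mol, 1.5 kcal/mol away: outside the allowance. This step is one of the 86 steps counted.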